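`CC(C)(C)/[CH:2]=[CH:3]/[O:4][CH2:7]/[CH:1]=[CH:9]\C`

Two bonds decide this step: C2-C9 forms and O4-C7 breaks. The starting molecule is `CC(C)(C)/[CH:2]=[CH:3]/[O:4][CH2:7]/[CH:1]=[CH:9]\C`, in which O4 links the C2-C3 double bond to the C7 methylene group, and C7 is joined to the C1-C9 double bond. The product is `CC(C)(C)[C@@H:2]([C@@H:9](C)[CH:1]=[CH2:7])[CH:3]=[O:4]`.

What happens to the other four bonds between these atoms? C3-O4 rises to a double bond, and so an aldehyde group appears at C3. C7-C1 rises to a double bond as well. C2-C3 drops to a single bond. C1-C9 drops to a single bond. C2 carries the tert-butyl group and C9 a methyl group, so the new bond joins two carbon atoms that each become a stereocentre.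

What shape do the reacting atoms take at the saddle point? They form a ring of six atoms, C2, C3, O4, C7, C1 and C9, and the optimised saddle point has this ring as a chair. The saddle point and the minima on both sides were optimised at B3LYP-D3(BJ)/def2-SVP in the gas phase; each other level is a single point on those geometries.

How high is the barrier, and what does each level make of it? A convention comes before any number: energies are given in electronic energy at B3LYP-D3(BJ)/def2-SVP in the gas phase, unless something else is named, and a barrier is counted from the reactant at its lowest located minimum. At the geometry's own level the step has a barrier of 28.3 kcal/mol in electronic energy above the reactant at its lowest located minimum at B3LYP-D3(BJ)/def2-SVP in the gas phase.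

What do the other four levels give? Computed on the same structures, the barrier in electronic energy above the reactant at its lowest located minimum in the gas phase, always with the saddle point and the minima on both sides as optimised at B3LYP-D3(BJ)/def2-SVP, comes to 28.3 kcal/mol at B3LYP-D3(BJ)/def2-SVP, 33.2 kcal/mol at B3LYP/6-31G(d), 35.2 kcal/mol at M06-2X/def2-TZVP, 34.2 kcal/mol at ωB97M-V/def2-TZVP and 34.1 kcal/mol at ωB97X-D/def2-TZVP.

What does the reaction release? The geometry's own level yields a -11.6 kcal/mol reaction energy in electronic energy between the separate, relaxed molecules of the two sides at B3LYP-D3(BJ)/def2-SVP in the gas phase. Next stands a -6.9 kcal/mol reaction energy in electronic energy between the separate, relaxed molecules of the two sides at B3LYP/6-31G(d)//B3LYP-D3(BJ)/def2-SVP in the gas phase. Then comes a -10.7 kcal/mol reaction energy in electronic energy between the separate, relaxed molecules of the two sides at M06-2X/def2-TZVP//B3LYP-D3(BJ)/def2-SVP in the gas phase. The fourth value is a -13.3 kcal/mol reaction energy in electronic energy between the separate, relaxed molecules of the two sides at ωB97M-V/def2-TZVP//B3LYP-D3(BJ)/def2-SVP in the gas phase. The fifth is a -12.9 kcal/mol reaction energy in electronic energy between the separate, relaxed molecules of the two sides at ωB97X-D/def2-TZVP//B3LYP-D3(BJ)/def2-SVP in the gas phase.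

How does each barrier stand against that of the geometry's own level? Set against B3LYP-D3(BJ)/def2-SVP, B3LYP/6-31G(d)//B3LYP-D3(BJ)/def2-SVP raises the barrier, counted from the reactant at its lowest located minimum, by 4.8 kcal/mol, both in electronic energy in the gas phase. Set against B3LYP-D3(BJ)/def2-SVP, M06-2X/def2-TZVP//B3LYP-D3(BJ)/def2-SVP raises the barrier, counted from the reactant at its lowest located minimum, by 6.9 kcal/mol, both in electronic energy in the gas phase. Set against B3LYP-D3(BJ)/def2-SVP, ωB97M-V/def2-TZVP//B3LYP-D3(BJ)/def2-SVP raises the barrier, counted from the reactant at its lowest located minimum, by 5.9 kcal/mol, both in electronic energy in the gas phase. Set against B3LYP-D3(BJ)/def2-SVP, ωB97X-D/def2-TZVP//B3LYP-D3(BJ)/def2-SVP raises the barrier, counted from the reactant at its lowest located minimum, by 5.8 kcal/mol, both in electronic energy in the gas phase.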